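`Br[c:5]1o[cH:4][cH:9][cH:3]1.C[C:7](C(=O)C(F)(F)F)=[CH2:6]`

How high is the barrier of this step, and how much does that number differ from one level of theory to the next?

Start with the ring of six reacting atoms at the saddle point, which runs C5, C3, C9, C4, C6, C7 and back to C5, in the step `Br[c:5]1o[cH:4][cH:9][cH:3]1.C[C:7](C(=O)C(F)(F)F)=[CH2:6]>>C[C@@:7]1(C(=O)C(F)(F)F)[C@:5]2(Br)O[C@@H:4]([CH:9]=[CH:3]2)[CH2:6]1`. Read the left side atom by atom. In the five-membered ring, the oxygen joins C5, which carries the bromine, to C4, and C3 and C9 complete the ring. In the second molecule, C7 carries a methyl group and the trifluoroacetyl group, and C6 is a methylene end. Two bonds form, C5-C7 and C4-C6. On the right side, C7-C6 drops to a single bond, C5-C3 and C9-C4 each drop to a single bond, and C3-C9 rises to a double bond. The oxygen still joins C5 and C4.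

As drawn, from left to right, this step is a Diels-Alder reaction.

The saddle point in question is exo, with the trifluoroacetyl carbonyl group s-cis to the C7-C6 double bond. It and the minima on both sides were optimised at B3LYP-D3(BJ)/def2-SVP, and every other level here is a single point on those geometries. What barrier does each level give? What reaction energy belongs to each?

Take the geometry's own level to begin with. What follows is electronic energy at B3LYP-D3(BJ)/def2-SVP in the gas phase, with each barrier counted from the separated molecules, wherever nothing else is named. The climb to the saddle point comes out as a 12.4 kcal/mol barrier at B3LYP-D3(BJ)/def2-SVP in the gas phase, in electronic energy, above the separated molecules. For the whole step, the calculation has a -6.8 kcal/mol reaction energy at B3LYP-D3(BJ)/def2-SVP in the gas phase, in electronic energy, between the separate, relaxed molecules of the two sides.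

The first single point uses B3LYP/6-31G(d). Its energy for the saddle point yields a 22.6 kcal/mol barrier at B3LYP/6-31G(d)//B3LYP-D3(BJ)/def2-SVP in the gas phase, in electronic energy, above the separated molecules. The two ends of the step come out with a 3.0 kcal/mol reaction energy at B3LYP/6-31G(d)//B3LYP-D3(BJ)/def2-SVP in the gas phase, in electronic energy, between the separate, relaxed molecules of the two sides. How large is the shift? With B3LYP-D3(BJ)/def2-SVP as the reference, B3LYP/6-31G(d)//B3LYP-D3(BJ)/def2-SVP gives a barrier, counted from the separated molecules, that is 10.2 kcal/mol higher, in electronic energy in the gas phase.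

The second single point uses ωB97X-D/def2-SVP. Here the saddle point stands at a 16.4 kcal/mol barrier at ωB97X-D/def2-SVP//B3LYP-D3(BJ)/def2-SVP in the gas phase, in electronic energy, above the separated molecules. For the ends of the step, the computed value is a -12.0 kcal/mol reaction energy at ωB97X-D/def2-SVP//B3LYP-D3(BJ)/def2-SVP in the gas phase, in electronic energy, between the separate, relaxed molecules of the two sides. And the shift in this case? With B3LYP-D3(BJ)/def2-SVP as the reference, ωB97X-D/def2-SVP//B3LYP-D3(BJ)/def2-SVP gives a barrier, counted from the separated molecules, that is 4.0 kcal/mol higher, in electronic energy in the gas phase.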